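`O=[S@@:7]1[CH2:3][CH:9]=[CH:8][CH2:1][O:6]1`

What does a 3-(trifluoromethyl)phenyl group on C9 do to the barrier when this six-membered ring gives up sulfur dioxide?

Start with the drawing. In `O=[S@@:7]1[CH2:3][CH:9]=[CH:8][CH2:1][O:6]1` the ring runs S7, C3, C9, C8, C1, O6, and S7 carries one further oxygen. C3-S7 and C1-O6 are the two bonds that break. C3-C9, C8-C1 and S7-O6 rise to double bonds, and C9-C8 drops to a single bond. In `O=[S@@:7]1[CH2:3][C:9](c2cccc(C(F)(F)F)c2)=[CH:8][CH2:1][O:6]1` one thing is changed: the hydrogen on C9 is replaced by the 3-(trifluoromethyl)phenyl group. C9 keeps all its neighbours, and it sits next to C3, the carbon that loses its bond to sulfur.

A blind forecast made from the structures would start here. The forecaster pictured density from the breaking bonds flowing into the growing diene. An aryl ring on C9 should spread that density, and the meta trifluoromethyl group should leave this conjugation intact. The forecaster expected the 3-(trifluoromethyl)phenyl member to have the lower barrier. The forecaster reasoned that a diene core already partly in place would limit the effect. The forecaster guessed a definite gap as well.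

Unless something else is named, an energy here is an electronic energy at ωB97M-V/def2-TZVP on geometries from B3LYP-D3(BJ)/def2-SVP in the gas phase, and a barrier is counted from the reactant at its lowest located minimum. Each member's transition state is the exo one; the endo paths are not compared here. The blind forecast that the 3-(trifluoromethyl)phenyl member would have the lower barrier holds: the barrier in electronic energy above the reactant at its lowest located minimum at ωB97M-V/def2-TZVP//B3LYP-D3(BJ)/def2-SVP in the gas phase for the hydrogen member, 27.0 kcal/mol, is higher than that for the 3-(trifluoromethyl)phenyl member, 25.9 kcal/mol. On the size of the gap, the blind forecast of 2.0 kcal/mol for the gap by which the 3-(trifluoromethyl)phenyl member would lie below the other, both barriers taken in electronic energy above the reactant at its lowest located minimum at ωB97M-V/def2-TZVP//B3LYP-D3(BJ)/def2-SVP in the gas phase, came out 0.9 kcal/mol too large, which counts as a hit. The barrier in electronic energy above the reactant at its lowest located minimum at ωB97M-V/def2-TZVP//B3LYP-D3(BJ)/def2-SVP in the gas phase of the 3-(trifluoromethyl)phenyl member lies 1.1 kcal/mol below that of the hydrogen member.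

Now look inside the two transition states, one bond at a time. By bond order is meant the Wiberg bond order in the IAO basis, at B3LYP-D3(BJ)/def2-SVP. The group stands on C9, and C9 is bonded to C3. The next bond to ask about is C3-S7. In the calculation, C3-S7 at the transition state of the hydrogen member, 2.35 Å, is longer than that bond at the transition state of the 3-(trifluoromethyl)phenyl member, 2.30 Å. By bond order, the share of its change in bond order that C3-S7 has made at the transition state of the hydrogen member, 57%, is larger than that at the transition state of the 3-(trifluoromethyl)phenyl member, 51%.

Then comes the other breaking bond, at the opposite end of the ring. For this one, the two members are about the same in the C1-O6 distance and the share of its change in bond order that C1-O6 has made, all at the transition state. The optimised structures have lengths of 2.35 Å for C3-S7 and 1.95 Å for C1-O6 at the transition state of the hydrogen member, and lengths of 2.30 Å for C3-S7 and 1.97 Å for C1-O6 at the transition state of the 3-(trifluoromethyl)phenyl member. Taking the two bonds of the parent ring side by side, at the transition state of the hydrogen member, C1-O6 and C3-S7 are about equally far along. Placed on the path, the transition state is central in both members.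

At the end of the step stand sulfur dioxide and the diene, and the reaction energy in electronic energy between the separate, relaxed molecules of the two sides at ωB97M-V/def2-TZVP//B3LYP-D3(BJ)/def2-SVP in the gas phase for the hydrogen member, 8.8 kcal/mol, and that for the 3-(trifluoromethyl)phenyl member, 9.7 kcal/mol, are about the same. One last look at the barriers: the barrier in electronic energy above the reactant at its lowest located minimum at B3LYP-D3(BJ)/def2-SVP in the gas phase for the hydrogen member, 21.2 kcal/mol, and that for the 3-(trifluoromethyl)phenyl member, 21.0 kcal/mol, are about the same.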